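`[Cl:3][C:7][Cl:1].CC(=O)OCC[C:9]#[CH:6]`

C7 is the carbene carbon of `[Cl:3][C:7][Cl:1]`, and its only substituents are two chlorine atoms, Cl1 and Cl3. The alkyne `CC(=O)OCC[C:9]#[CH:6]` offers two reacting carbons that carry different groups. C6 is the terminal carbon and bears one hydrogen. C9 is the internal carbon and bears a chain of two methylene groups, which ends at the oxygen of an acetate ester.

Which atoms does the step connect? With its labels, the reaction is `[Cl:3][C:7][Cl:1].CC(=O)OCC[C:9]#[CH:6]>>CC(=O)OCC[C:9]1=[CH:6][C@@:7]1([Cl:3])[Cl:1]`. As drawn, from left to right, this step is an addition of a singlet carbene to an alkyne (a cyclopropene forms).

Which bonds are new? Two bonds form, C7-C6 and C7-C9, and both start at the one carbene carbon. They reach the two ends of the alkyne unit.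

Are those two new bonds alike as drawn? They share C7, but their other ends differ. C7-C6 ends at the carbon with the hydrogen, and C7-C9 ends at the carbon with the chain.

What becomes of the link between the alkyne carbons? C6-C9 is drawn as a triple bond in the alkyne and as a double bond in the product `CC(=O)OCCC1=CC1(Cl)Cl`. The two carbons stay bonded to each other, and the drawn step breaks no bond.

What does the product contain that neither partner has? It holds one three-membered ring, and the two new bonds close it. The ring also keeps a double bond between two of its members.

What does each reacting atom carry in the product? C7 has four neighbours: Cl1, Cl3, C6 and C9. Both chlorine atoms stay on C7 as drawn. C6 has three neighbours: C7, C9 and its hydrogen. C9 also has three: C6, C7 and the first methylene group of the chain.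

Where does the ester group stand in all this? Counting outward from C9, the chain runs through a methylene group, a second methylene group and the ester oxygen to the carbonyl carbon, which bears a methyl group. This whole stretch is drawn the same on both sides of the arrow, and none of its bonds is among those that change.

How far a bond has come means the share that it has made of its change in Wiberg bond order between the path's two ends; energies are electronic, at B3LYP-D3(BJ)/def2-SVP, in the gas phase, counted from the complex of the two partners. 3.7 kcal/mol is the barrier, -68.2 kcal/mol the reaction energy. The saddle point in numbers: C7-C6 2.53 Å (bond order 0.29) and C7-C9 2.12 Å (bond order 0.30).

27%: so far, on the mean, the two forming bonds have come at the saddle point; over 45 steps of the class, computed alike, the median is 26%, and the middle eight tenths run from 18% to 31%: this step lies inside that span. These steps split at their median reaction energy, -66.8 kcal/mol: the more downhill half has its saddle points at a median of 26%, the other half at 24%: in this class the two halves do not part clearly; this step is of the more downhill half. Beside two other classes computed alike, from the most downhill on, each with its median reaction energy and the median of how far the bonds have come at its saddle points: this step's own class, 45 steps: -66.8 kcal/mol, 26%; 97 steps of the kind a transfer of two hydrogens from an amine borane to a carbonyl group: -15.3 kcal/mol, 38%; 90 steps of the kind a retro-Diels-Alder loss of an alkyne from a 7-oxanorbornadiene to a furan: +11.2 kcal/mol, 60%.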